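`COC(=O)[C:7]1=[CH:4]C[CH:3]=[CH:9]1.FC(F)(F)[CH:6]=[O:8]>>COC(=O)[C:7]1=[CH:9][C@@H:3]2C[C@H:4]1[C@@H:6](C(F)(F)F)[O:8]2`

As drawn, a five-membered ring with two conjugated double bonds and a methyl ester group meets an aldehyde that bears a trifluoromethyl group. Two bonds form, C4-C6 and C3-O8, and a bicyclic ether results. Is it the oxygen atom of the aldehyde group whose charge turns furthest toward negative on the way to the transition state?

By name, partner A is `COC(=O)[C:7]1=[CH:4]C[CH:3]=[CH:9]1`, which bears C3, C4, C7 and C9, and partner B is `[O:8]=[CH:6]C(F)(F)F`, which bears C6 and O8. Along the computed path, at the reactant end of the path the two partners lie side by side in one complex.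

In e, and in the order reactant end of the path, transition state, product end, the labelled atoms bear these IAO charges, at B3LYP-D3(BJ)/def2-SVP: C4 -0.11, -0.12, -0.12; C7 -0.07, -0.01, -0.05; C9 -0.15, -0.14, -0.12; C3 -0.14, 0.00, 0.08; C6 0.22, 0.10, 0.04; O8 -0.33, -0.46, -0.40.

O8 is the carbonyl oxygen of the aldehyde and C6 the carbonyl carbon beside it, which holds the trifluoromethyl group; the two largest shifts toward negative charge among the labelled atoms on the way to the transition state are O8's and C6's: 0.13 e and 0.12 e.

C3 is the ring carbon at the end of the diene unit remote from the ester group, next to the ring methylene group, and it is the atom that bonds to O8; the largest shift toward positive charge among the labelled atoms on the way to the transition state is C3's: 0.14 e.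

Again reactant end, transition state, product end of the path: the Wiberg orders (IAO basis, at B3LYP-D3(BJ)/def2-SVP) of the bonds that change: C4-C6 0.00, 0.50, 0.95; C3-O8 0.00, 0.27, 0.90; C7-C9 1.10, 1.40, 1.80; C4-C7 1.71, 1.29, 0.99; C9-C3 1.82, 1.45, 1.00; C6-O8 1.96, 1.44, 0.97.

C4 is the other end of the diene unit, next to the ester-bearing ring carbon C7, and C4-C6 is the new carbon-carbon bond, C3-O8 the new carbon-oxygen bond; of the bonds that form or break, C4-C6, which forms, has come furthest at the transition state, 52% of its change in bond order, and C3-O8, which forms, least, 30%.

The reacting atoms make a ring of six atoms at the exo transition state, and to reach its shape at the transition state partner A needs 19.8 kcal/mol of electronic energy and partner B 16.3 kcal/mol at B3LYP-D3(BJ)/def2-SVP in the gas phase: the larger part of the distortion is partner A's. Against this cost of bending the ring and the aldehyde group the calculation sets an electronic interaction energy of -27.3 kcal/mol between the two distorted partners at the transition state at B3LYP-D3(BJ)/def2-SVP in the gas phase.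

Added up over the changing bonds that end at one atom, the Wiberg orders at the reactant end of the path, at the transition state and at the product end come to: O8 (C3-O8 and C6-O8): 1.96, 1.71, 1.87, lowest at the transition state; C6 (C4-C6 and C6-O8): 1.96, 1.94, 1.92, the same within 0.10 at all three; C3 (C3-O8 and C9-C3): 1.82, 1.72, 1.90, lowest at the transition state.

For the addition of the aldehyde group across the diene unit the calculation finds a barrier of 14.1 kcal/mol in electronic energy above the separated molecules at ωB97M-V/def2-TZVP//B3LYP-D3(BJ)/def2-SVP in the gas phase.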